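On the left of `CC[C:4]#[N+:8][CH2-:9].Fc1cc(F)cc(C[C:5]#[CH:3])c1>>CC[C:4]1=[N:8][CH2:9][C:5](Cc2cc(F)cc(F)c2)=[CH:3]1`, an ethyl group sits on C4, which is triply bonded to N8. N8 bears the formal positive charge, and C9 next to it is a bare methylene end with the formal negative charge. In the second molecule, C3 carries a hydrogen, while C5 carries a methylene link to a ring with two fluorines.

As drawn, from left to right, this step is a 1,3-dipolar cycloaddition of a nitrile ylide to an alkyne.

What must change? Two bonds form, C4-C3 and C9-C5. The drawn product holds a five-membered ring, and the formal charges are gone from N8 and C9.

What would the structures lead one to expect? The forecaster reasoned that the ylide carbon C9 lay high in energy and that the linear dipole needed little reorganisation. It thought the alkyne unactivated and the fluorines too remote to matter. The forecaster concluded that the dipole itself would govern the barrier. It judged that joining C9 to the substituted C5 would cost a little extra. For the overall energy, the forecaster reasoned that the step traded one pi bond of the alkyne and the charge-separated dipole for two new sigma bonds and a relaxed ring. It expected that trade to run downhill.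

How high is the barrier, then? Energies are given in electronic energy at ωB97M-V/def2-TZVP//B3LYP-D3(BJ)/def2-SVP in the gas phase and a barrier is counted from the separated molecules, unless something else is named. For the saddle point of this step, the calculation finds a barrier that comes to 8.1 kcal/mol in electronic energy above the separated molecules at ωB97M-V/def2-TZVP//B3LYP-D3(BJ)/def2-SVP in the gas phase. The blind forecast of 9.0 kcal/mol for the barrier in electronic energy above the separated molecules at ωB97M-V/def2-TZVP//B3LYP-D3(BJ)/def2-SVP in the gas phase turned out 0.9 kcal/mol too high, which counts as a hit.

How far does that figure move when the method changes and the geometries stay fixed? On the geometries optimised at B3LYP-D3(BJ)/def2-SVP, the saddle point's and those of the minima on both sides, the barrier in electronic energy above the separated molecules in the gas phase comes to 5.5 kcal/mol at B3LYP-D3(BJ)/def2-SVP, 9.4 kcal/mol at B3LYP/6-31G(d), 8.4 kcal/mol at ωB97X-D/6-311+G(d,p) and 8.1 kcal/mol at ωB97M-V/def2-TZVP. Two of these values can be set against the method of the geometries. Set against B3LYP-D3(BJ)/def2-SVP, B3LYP/6-31G(d)//B3LYP-D3(BJ)/def2-SVP raises the barrier, counted from the separated molecules, by 3.9 kcal/mol; both barriers are in electronic energy in the gas phase. Set against B3LYP-D3(BJ)/def2-SVP, ωB97X-D/6-311+G(d,p)//B3LYP-D3(BJ)/def2-SVP raises the barrier, counted from the separated molecules, by 2.9 kcal/mol; both barriers are in electronic energy in the gas phase.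

What does a surrounding continuum do? Two solvents remain, each treated with two models. The first solvent comes next. At B3LYP-D3(BJ)/def2-SVP, in electronic energy, a conductor-like polarizable continuum model of acetonitrile in place of the gas phase raises the barrier, counted from the separated molecules, by 1.7 kcal/mol. At B3LYP-D3(BJ)/def2-SVP, in electronic energy, the SMD (solvation model based on density) continuum model of acetonitrile in place of the gas phase raises the barrier, counted from the separated molecules, by 1.7 kcal/mol. The second solvent closes this question. At B3LYP-D3(BJ)/def2-SVP, in electronic energy, a conductor-like polarizable continuum model of toluene in place of the gas phase moves the barrier, counted from the separated molecules, by 0.9 kcal/mol: the two values count as about the same. At B3LYP-D3(BJ)/def2-SVP, in electronic energy, the SMD (solvation model based on density) continuum model of toluene in place of the gas phase raises the barrier, counted from the separated molecules, by 1.2 kcal/mol.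

Where does the step lead? The path closes on a -93.7 kcal/mol reaction energy in electronic energy between the minima at the two ends of the path at ωB97M-V/def2-TZVP//B3LYP-D3(BJ)/def2-SVP in the gas phase. The same path carries a -89.6 kcal/mol reaction energy in electronic energy between the minima at the two ends of the path at B3LYP-D3(BJ)/def2-SVP in the gas phase. The step also has a -97.6 kcal/mol reaction energy in electronic energy between the separate, relaxed molecules of the two sides at ωB97M-V/def2-TZVP//B3LYP-D3(BJ)/def2-SVP in the gas phase. The blind forecast of -65.0 kcal/mol for the reaction energy in electronic energy between the separate, relaxed molecules of the two sides at ωB97M-V/def2-TZVP//B3LYP-D3(BJ)/def2-SVP in the gas phase turned out 32.6 kcal/mol too high.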